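How high is the barrier of this step, and what does that number mean? Let us begin with the drawing: `Cl/[CH:3]=[CH:6]/[CH:9]=[CH2:7].c1cc(C[CH:8]=[O:2])co1>>Cl[C@@H:3]1[CH:6]=[CH:9][CH2:7][O:2][C@@H:8]1Cc1ccoc1`. In the chlorinated chain, the chlorine sits on C3, at one end of the four carbons C3, C6, C9 and C7. C7 at the other end carries hydrogens alone. In the other molecule, C8 is the aldehyde carbon, double-bonded to O2, and a methylene group joins C8 to a five-membered ring that holds one oxygen. C3-C8 forms and C7-O2 forms, and these two new bonds close a six-membered ring in the product. C3-C6 drops to a single bond, C9-C7 drops to a single bond, and C8-O2 drops to a single bond. C6-C9 rises to a double bond.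

The step drawn here, read from left to right, is a hetero-Diels-Alder reaction of a diene with a heterodienophile.

What should such a step cost? The forecaster reasoned that the chlorine would neither strongly activate nor deactivate the diene. The forecaster judged the aldehyde an ordinary one. The forecaster assumed that its carbonyl carbon would be no especially strong electrophile. The forecaster argued that an unactivated carbonyl would be a poor dienophile because its pi bond would be strong and polarized. The forecaster expected the reaction to be exothermic but less so than an all-carbon cycloaddition. The forecaster reasoned that the lost carbonyl pi bond would be strong and the new ether bond only moderately stronger.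

Now for the energies. Unless something else is named, barriers are counted from the separated molecules and given in electronic energy, in the gas phase, at ωB97M-V/def2-TZVP//B3LYP-D3(BJ)/def2-SVP. The calculation gives a barrier of 24.5 kcal/mol in electronic energy above the separated molecules at ωB97M-V/def2-TZVP//B3LYP-D3(BJ)/def2-SVP in the gas phase. The blind forecast of 30.0 kcal/mol for the barrier in electronic energy above the separated molecules at ωB97M-V/def2-TZVP//B3LYP-D3(BJ)/def2-SVP in the gas phase came out 5.5 kcal/mol too high.

From where is that climb counted? The two partners can also form a complex, and that minimum is a second starting point. The same saddle point then has a barrier of 28.2 kcal/mol in electronic energy above the complex of the two partners at ωB97M-V/def2-TZVP//B3LYP-D3(BJ)/def2-SVP in the gas phase. The gap between the two zeros can also be read with the method of the geometries. Counted from the complex of the two partners the barrier in electronic energy at B3LYP-D3(BJ)/def2-SVP in the gas phase is 5.8 kcal/mol higher than counted from the separated molecules. The depth of the complex is no sharp number here: in a double-zeta basis close partners borrow each other's basis functions, and that lowers both the complex and the transition state by a few kcal/mol against the separated molecules.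

Now hold the structures still and change the method. On the geometries optimised at B3LYP-D3(BJ)/def2-SVP, the saddle point's and those of the minima on both sides, the barrier in electronic energy above the separated molecules in the gas phase comes to 18.0 kcal/mol at B3LYP-D3(BJ)/def2-SVP, 22.3 kcal/mol at M06-2X/6-311+G(d,p), 20.5 kcal/mol at PBE0-D3(BJ)/def2-TZVP, 24.2 kcal/mol at ωB97X-D/6-311+G(d,p) and 24.5 kcal/mol at ωB97M-V/def2-TZVP. Seen as a shift, from B3LYP-D3(BJ)/def2-SVP to PBE0-D3(BJ)/def2-TZVP//B3LYP-D3(BJ)/def2-SVP the barrier, counted from the separated molecules, rises by 2.5 kcal/mol; both barriers are in electronic energy in the gas phase. In the same way, from B3LYP-D3(BJ)/def2-SVP to M06-2X/6-311+G(d,p)//B3LYP-D3(BJ)/def2-SVP the barrier, counted from the separated molecules, rises by 4.3 kcal/mol; both barriers are in electronic energy in the gas phase. Likewise, from B3LYP-D3(BJ)/def2-SVP to ωB97X-D/6-311+G(d,p)//B3LYP-D3(BJ)/def2-SVP the barrier, counted from the separated molecules, rises by 6.2 kcal/mol; both barriers are in electronic energy in the gas phase.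

The medium comes last. The barrier, counted from the separated molecules, rises by 1.2 kcal/mol on the way from the gas phase into a conductor-like polarizable continuum model of toluene, at B3LYP-D3(BJ)/def2-SVP, in electronic energy, and the barrier, counted from the separated molecules, rises by 1.3 kcal/mol on the way from the gas phase into the SMD (solvation model based on density) continuum model of toluene, at B3LYP-D3(BJ)/def2-SVP, in electronic energy. The barrier, counted from the separated molecules, rises by 2.2 kcal/mol on the way from the gas phase into a conductor-like polarizable continuum model of acetonitrile, at B3LYP-D3(BJ)/def2-SVP, in electronic energy, and the barrier, counted from the separated molecules, rises by 1.9 kcal/mol on the way from the gas phase into the SMD (solvation model based on density) continuum model of acetonitrile, at B3LYP-D3(BJ)/def2-SVP, in electronic energy.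

Where does the step lead? The step has a reaction energy that comes to -29.0 kcal/mol in electronic energy between the separate, relaxed molecules of the two sides at ωB97M-V/def2-TZVP//B3LYP-D3(BJ)/def2-SVP in the gas phase. The blind forecast of -17.0 kcal/mol for the reaction energy in electronic energy between the separate, relaxed molecules of the two sides at ωB97M-V/def2-TZVP//B3LYP-D3(BJ)/def2-SVP in the gas phase came out 12.0 kcal/mol too high. The path shows a reaction energy that comes to -20.3 kcal/mol in electronic energy between the minima at the two ends of the path at ωB97M-V/def2-TZVP//B3LYP-D3(BJ)/def2-SVP in the gas phase. The calculation also gives a reaction energy that comes to -18.6 kcal/mol in electronic energy between the minima at the two ends of the path at B3LYP-D3(BJ)/def2-SVP in the gas phase.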